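`COC(=O)C[NH2+:4][BH3-:9].COC[N:3]=[CH2:6]`

I start with what is drawn. N4 carries H4, the boron B9 and a methylene that leads to the ester group. B9 carries H9 and two further hydrogens. N4 bears a formal plus charge and B9 a formal minus charge. N3 is double-bonded to the methylene end C6 and bears a methoxymethyl group.

I write the step out: `COC(=O)C[NH2+:4][BH3-:9].COC[N:3]=[CH2:6]>>COC(=O)C[NH:4][BH2:9].COC[NH:3][CH3:6]`.

The step drawn here, read from left to right, is a transfer of two hydrogens from an amine borane to an imine.

The bonds H4-N3 and H9-C6 form. The bonds H4-N4 and B9-H9 break. C6-N3 drops to a single bond.

What should this cost? The forecaster reasoned that the ester group would make H4 more acidic. It thought the same group would make H9 less willing to leave. The forecaster judged that these two effects would roughly cancel. The forecaster expected the methoxymethyl group on N3 to be largely a wash as well. The barrier should then be close to that of a plain amine borane reducing a plain imine. The forecaster reasoned that two weak bonds would be traded for two strong ones (a mistaken premise, since the N-H and B-H bonds that break are themselves strong), and that the exchange would be clearly downhill.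

Now I need numbers. The level is ωB97M-V/def2-TZVP//B3LYP-D3(BJ)/def2-SVP in the gas phase, the energies are given in electronic energy and a barrier is counted from the separated molecules, unless something else is named.

The calculation gives a barrier of 12.8 kcal/mol in electronic energy above the separated molecules at ωB97M-V/def2-TZVP//B3LYP-D3(BJ)/def2-SVP in the gas phase.

As to the height of the climb, the blind forecast of 24.0 kcal/mol for the barrier in electronic energy above the separated molecules at ωB97M-V/def2-TZVP//B3LYP-D3(BJ)/def2-SVP in the gas phase lies 11.2 kcal/mol over the calculated value.

I go through the kinds of energy one at a time. With the zero-point term I have a barrier of 11.8 kcal/mol in electronic energy with zero-point energy above the separated molecules at ωB97M-V/def2-TZVP//B3LYP-D3(BJ)/def2-SVP in the gas phase.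

The enthalpy of activation is the heat the climb takes in at constant pressure, from the starting point to the saddle point. Here I find a barrier of 10.9 kcal/mol in enthalpy above the separated molecules at ωB97M-V/def2-TZVP//B3LYP-D3(BJ)/def2-SVP in the gas phase.

Free energy is next, with a barrier of 25.1 kcal/mol in free energy (harmonic, 1 atm) above the separated molecules at ωB97M-V/def2-TZVP//B3LYP-D3(BJ)/def2-SVP in the gas phase. I treat the low modes and arrive at a barrier of 25.6 kcal/mol in free energy (low modes after Grimme, 1 atm) above the separated molecules at ωB97M-V/def2-TZVP//B3LYP-D3(BJ)/def2-SVP in the gas phase.

The standard state is the last switch. The harmonic count stands at a barrier of 23.2 kcal/mol in free energy (harmonic, 1 M) above the separated molecules at ωB97M-V/def2-TZVP//B3LYP-D3(BJ)/def2-SVP in the gas phase. The count with treated low modes stands at a barrier of 23.7 kcal/mol in free energy (low modes after Grimme, 1 M) above the separated molecules at ωB97M-V/def2-TZVP//B3LYP-D3(BJ)/def2-SVP in the gas phase.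

Now the zero. Everything so far starts from the separated molecules. The two partners can also start as a complex. From there I read a barrier of 25.1 kcal/mol in electronic energy above the complex of the two partners at ωB97M-V/def2-TZVP//B3LYP-D3(BJ)/def2-SVP in the gas phase. In free energy the same start carries a barrier of 24.0 kcal/mol in free energy (low modes after Grimme, 1 M) above the complex of the two partners at ωB97M-V/def2-TZVP//B3LYP-D3(BJ)/def2-SVP in the gas phase.

I check the gap between the two zeros once more.

Counted from the complex of the two partners the barrier in electronic energy at B3LYP-D3(BJ)/def2-SVP in the gas phase is 17.0 kcal/mol higher than counted from the separated molecules. The depth of the complex is no sharp number here: in a double-zeta basis close partners borrow each other's basis functions, and that lowers both the complex and the transition state by a few kcal/mol against the separated molecules.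

Where does the step lead?

The path ends with a reaction energy of -25.8 kcal/mol in electronic energy between the minima at the two ends of the path at ωB97M-V/def2-TZVP//B3LYP-D3(BJ)/def2-SVP in the gas phase.

The geometry method has a reaction energy of -25.4 kcal/mol in electronic energy between the minima at the two ends of the path at B3LYP-D3(BJ)/def2-SVP in the gas phase.

The separate molecules show a reaction energy of -30.3 kcal/mol in electronic energy between the separate, relaxed molecules of the two sides at ωB97M-V/def2-TZVP//B3LYP-D3(BJ)/def2-SVP in the gas phase.

On the driving force, the blind forecast of -26.0 kcal/mol for the reaction energy in electronic energy between the separate, relaxed molecules of the two sides at ωB97M-V/def2-TZVP//B3LYP-D3(BJ)/def2-SVP in the gas phase lies 4.3 kcal/mol over the calculated value.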